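A: Begin with what the forecaster could see: the two drawn structures, `C=[C:2]([C:5](=O)O)/[C:3](C)=[N:4]/N` and `C=[C:2]=[C:3](C)[N:4](N)[C:5](=O)O`, the list of bonds that change, the method and the medium. It saw no computed length, no energy and no bond order.

B: What do the drawings alone say?

A: The carboxyl carbon C5 sits on C2 in the reactant and on N4 in the product. C5-C2 breaks and C5-N4 forms. C2 and N4 are both joined to C3, so the reacting atoms C5, C2, C3 and N4 close a ring of four. In the product C2 is the middle carbon of an allene, and N4 carries both the amino group and the carboxyl group.

B: How did the reasoning run from there to a barrier?

A: The forecaster pictured the lone pair on N4 attacking C5 while the carbonyl oxygen would take up electron density. It reasoned that such a path should keep the barrier from being prohibitive. The forecaster thought that closing a ring of four heavy atoms would still leave the cost high. The amino group on N4 was expected to make that nitrogen a better nucleophile toward C5.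

B: And the place of the transition state along the path?

A: The forecaster judged that the product should lie above the reactant, since a cumulated allene would replace a conjugated system. It reasoned that the nitrogen of the product would share its lone pair with the carbonyl group less readily than an ordinary amide nitrogen. From that the forecaster concluded that the transition state would come late. Both changing bonds were expected to be stretched beyond covalent length yet still within bonding range.

B: Then the geometry comes next. Where does the migrating carbon stand at the saddle point?

A: Start with the new bond, where the optimised structure has C5-N4 at 1.53 Å at the transition state. On that distance, the forecast of 1.95 Å for C5-N4 was 0.42 Å too long.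

B: And the bond that is given up?

A: It starts as C5-C2 at 1.51 Å at the reactant end of the path, and the saddle point shows C5-C2 at 2.09 Å at the transition state. The forecast of 2.05 Å for C5-C2 was 0.04 Å too short, which counts as a hit.

B: Lengths are one yardstick. How far have the bond orders come?

A: A convention is needed here: bond orders are Wiberg bond orders in the IAO basis and charges are IAO charges, at B3LYP-D3(BJ)/def2-SVP. By that count, C5-N4 has made 69% of its change in bond order at the transition state, and C5-C2 has made 61% of its change in bond order. In addition, on average the two forming and breaking bonds stand at 65% of their change in bond order. As to the position along the path, the blind forecast that the transition state would be late holds: this is a late transition state.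

B: What about the motion at the top?

A: The vibrational analysis shows a single imaginary frequency of 445i cm-1, and in it C5-C2 makes up 92% of the stretching of the two forming and breaking bonds in the imaginary mode.

B: Now the energies. What is their convention?

A: For these, what follows is electronic energy at ωB97M-V/def2-TZVP on geometries from B3LYP-D3(BJ)/def2-SVP in the gas phase wherever nothing else is named, with each barrier counted from the minimum at the reactant end of the path. Between the two ends the calculation finds a 16.1 kcal/mol reaction energy in electronic energy between the minima at the two ends of the path at ωB97M-V/def2-TZVP//B3LYP-D3(BJ)/def2-SVP in the gas phase.

B: How high is the climb?

A: The shift of the carboxyl group has a barrier in electronic energy above the minimum at the reactant end of the path at ωB97M-V/def2-TZVP//B3LYP-D3(BJ)/def2-SVP in the gas phase that comes to 61.1 kcal/mol. Against this number, the blind forecast of 38.0 kcal/mol for the barrier in electronic energy above the minimum at the reactant end of the path at ωB97M-V/def2-TZVP//B3LYP-D3(BJ)/def2-SVP in the gas phase was 23.1 kcal/mol too low.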